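What has to happen for `C[C:8]1=[C:5](c2ncco2)[O:6][C:2](=[O:3])[C:9]1=[O:7]>>C[C:8]([C:5](c1ncco1)=[O:6])=[C:9]=[O:7].[C-:2]#[O+:3]` to go, and how high is its barrier?

Two bonds have to break, O6-C2 and C2-C9, and no pair of atoms that stands apart in the reactant has to bond. Let us take it slowly and start with the ring as drawn. It has five atoms: C2, O6, C5, C8 and C9. C2 carries O3 as a carbonyl oxygen, and C9 carries O7 in the same way, so the ring has two neighbouring carbonyl carbons. O6 links C2 to C5. C5 bears the oxazole ring, C8 bears the methyl group, and a carbon-carbon double bond joins C5 and C8.

Now take the two cuts in turn. C2 has lost both of its ring bonds, so it leaves with O3 as carbon monoxide, `[C-:2]#[O+:3]`, and C2-O3 ends as a triple bond. The five-membered ring is gone, and what remains is the open chain `CC(=C=O)C(=O)c1ncco1`.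

Next, count bonds at the atoms of that chain. O6 has lost its bond to C2, and O6-C5 rises to a double bond, which makes O6 a ketone oxygen on the carbon that bears the oxazole ring. C8-C5 drops to a single bond, and C5 still has four bonds: two to O6, one to C8 and one to the oxazole ring. C9 has lost its bond to C2, and C9-C8 rises to a double bond. C9 stays doubly bonded to O7, so C8, C9 and O7 now make up a ketene, and C8 has four bonds as well. The oxazole ring and the methyl group simply ride along, with none of their own bonds changing.

So the drawn structures tell us the start and the end of the path. How high is the saddle point between them?

Energies are electronic, at B3LYP-D3(BJ)/def2-SVP; the barrier is counted from the minimum at the reactant end of the path; each number in a solvent rests on single points at the gas-phase geometries and is set against the gas phase; 0.5 kcal/mol or less counts as about the same. This step has a barrier of 33.1 kcal/mol in the gas phase. In acetonitrile the conductor-like model raises the barrier by 3.0 kcal/mol and SMD raises it by 4.4 kcal/mol. In toluene the conductor-like model raises the barrier by 1.6 kcal/mol and SMD raises it by 2.7 kcal/mol. Of the two solvents in the conductor-like model, acetonitrile gives the higher barrier, by 1.4 kcal/mol. Charges are IAO charges. The labelled atoms are, as drawn, the ring atoms C2, O6, C5, C8 and C9 and the carbonyl oxygens O3 and O7, and at them O6-C2 and C2-C9 break, O6-C5 rises to a double bond, C9-C8 rises to a double bond and C8-C5 drops to a single bond. Signs aside, the labelled atoms bear about as much charge at the transition state as at the reactant end of the path: within 0.10 e. Of every 100 of the 8,461 steps computed alike whose labelled atoms bear about as much charge, signs aside, at the transition state, within 0.10 e, acetonitrile in the conductor-like model lowers the barrier in 54, leaves it about the same in 33 and raises it in 13: this step is one of the 13 with the higher barrier; in SMD acetonitrile raises this step's barrier.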